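How high a barrier stands between this thiophene radical and its ring-closed product? The step as drawn is `s1c(N(C(=O)Nc2ccc3c(c2)cn[nH]3)C[CH:3]=[CH2:4])[c:9]cc1C(C)(C)C>>c1cc(NC(=O)N2c3sc(c[c:9]3[C@H:3](C2)[CH2:4])C(C)(C)C)cc2c1[nH]nc2`. The drawing shows a five-membered ring closure by an aryl radical on an allyl group.

Take the reactant. C9 is the ring carbon with the open valence, and it sits next to the ring carbon that bears the nitrogen. That nitrogen carries two groups: the allyl chain and a urea carbonyl that leads out to the indazole. In the allyl chain, C3 is the inner alkene carbon, joined through a methylene to the nitrogen, and C4 is the terminal alkene carbon. A tert-butyl group stands on the thiophene as well, on the ring carbon two atoms along from C9.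

In the product, C3-C9 is a new bond, C4-C3 drops to a single bond, and C4 is a methylene carrying the radical. No bond breaks as drawn.

How close does C9 come to C3 in the transition structure? How far has C4-C3 stretched there? The transition state has a C3-C9 separation of 2.24 Å at the saddle and a C4-C3 distance of 1.35 Å in the transition state. For comparison, the reactant shows C4-C3 measuring 1.32 Å at the start of the path. The product has C4-C3 at 1.48 Å at the path's product end alongside a C3-C9 distance of 1.52 Å at the product end.

Now to the opening question. Gas-phase electronic energy is meant, counted from the minimum on the reactant side. Structures and energies come from a neural network potential named OrbMol v2. For this step the calculation gives a barrier that comes to 6.3 kcal/mol. And where does the step come to rest? The two sides differ by a -28.2 kcal/mol reaction energy from start to end of the path. A single initial conformer stands behind the barrier. The potential aims to copy ωB97M-V in def2-TZVPD.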